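In `C=CC[N+:6](=[CH2:8])[O-:5].C/[CH:4]=[CH:2]/C(F)(F)F>>C=CC[N:6]1[CH2:8][C@@H:4](C)[C@H:2](C(F)(F)F)[O:5]1`, the bonds to be made are C8-C4 and O5-C2, while C8-N6 and C4-C2 each drop to a single bond. The step drawn here, read from left to right, is a 1,3-dipolar cycloaddition of a nitrone to an alkene. The nitrone `C=CC[N+:6](=[CH2:8])[O-:5]` carries a formal positive charge on N6 and a formal negative charge on O5. Besides O5, N6 is bonded to an allyl group and, by a double bond, to the methylene end C8, which bears two hydrogens. In the alkene `C/[CH:4]=[CH:2]/C(F)(F)F`, C4 and C2 each bear one hydrogen. C4 also carries the methyl group and C2 the trifluoromethyl group, and these two groups are drawn trans across the double bond. The new carbon-carbon bond joins the methylene end of the nitrone to the methyl-bearing carbon, and the new carbon-oxygen bond joins the nitrone oxygen to the carbon with the trifluoromethyl group. The product `C=CC[N:6]1[CH2:8][C@@H:4](C)[C@H:2](C(F)(F)F)[O:5]1` contains a ring of five atoms in the sequence N6, C8, C4, C2, O5. In this ring, N6 and O5 are formally neutral, and C4 and C2 are stereocentres. Barriers are heights above the separated molecules; every structure stays as optimised in the gas phase; a solvent model changes the energy alone; all barriers rest on electronic energies from B3LYP-D3(BJ)/def2-SVP. The barrier of this step is 9.2 kcal/mol in a conductor-like polarizable continuum model of acetonitrile, 8.4 kcal/mol in the SMD (solvation model based on density) continuum model of acetonitrile: a change of -0.8 kcal/mol. Taking the 513 counted steps of the class together, the median of the shifts is -0.6 kcal/mol, and -1.0 kcal/mol to -0.1 kcal/mol is the span of eight in ten; this step is one of the counted; it lies within that span. With a further step of the class in view, to get the barrier in the SMD model of acetonitrile, take 0.6 kcal/mol off the one in the conductor-like model of acetonitrile, plus or minus 0.5 kcal/mol (so far does the span reach from its median); the margin is as wide as the shift scatters in the class and says nothing of a model's accuracy; more than half of the median shift is margin here (0.5 kcal/mol of 0.6 kcal/mol): the direction carries to a further step, the size much less so. Carried out on this step, the rule gives 9.2 kcal/mol less 0.6 kcal/mol, that is 8.6 kcal/mol; computed in the SMD model of acetonitrile, the barrier is 8.4 kcal/mol, and that leaves 0.2 kcal/mol, inside the margin; without the 0.6 kcal/mol of the rule the gap is 0.8 kcal/mol.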